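Does one saddle point carry every bond change of this step, and what does crossing it cost? The drawing comes before any answer: `Clc1ccc(C[C:6]#[CH:9])cc1.C[S:2][OH:4]>>C[S@@:2]([C:6](Cc1ccc(Cl)cc1)=[CH2:9])=[O:4]`. The step drawn here, read from left to right, is a syn addition of a sulfenic acid to an alkyne over five centres, giving the vinyl sulfoxide. Partner A is `[CH:9]#[C:6]Cc1ccc(Cl)cc1`, which bears C6 and C9, and partner B is `C[S:2][OH:4]`, which bears S2, H4 and O4.

Now read the structures. In partner A, C9 is the terminal carbon of the triple bond and carries a hydrogen of its own, while C6 is the inner carbon, joined to the methylene group that leads to the chlorinated ring. In partner B, S2 bears a methyl group and O4, and O4 bears H4. Two bonds form, C9-H4 and C6-S2, and O4-H4 breaks. C9-C6 is drawn triple on the left and double on the right, and S2-O4 goes from single to double. S2 keeps O4 and its methyl group.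

What has to be settled? Do the hydrogen's move and the sulfur's bonding come apart along the path? Which partner gives electrons? The path runs in one stage.

What does the structure at the top look like? The optimised saddle point has C9-H4 at 1.45 Å and C6-S2 at 2.37 Å and O4-H4 at 1.16 Å at the transition state. For scale, the hydrogen starts with an O4-H4 distance of 0.98 Å at the reactant end of the path and ends with a C9-H4 distance of 1.10 Å at the product end of the path.

Lengths alone are hard to compare across different bonds, and a common measure is needed. The charges are IAO charges and the bond orders are of Wiberg's kind, in the IAO basis, at B3LYP-D3(BJ)/def2-SVP. How far has each bond come? C9-H4 stands at 37% of its change in bond order at the transition state; O4-H4 stands at 38% of its change in bond order; C6-S2 stands at 46% of its change in bond order. At the transition state, O4-H4 and C9-H4 are about equally far along, and along the path O4-H4 and C9-H4 change together. Where does that place the saddle point? This is a central transition state.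

Which motion crosses it? The calculation locates a single imaginary frequency of 830i cm-1, and of the stretching of the three forming and breaking bonds in the imaginary mode, C9-H4 makes up 55%, while of the stretching of the three forming and breaking bonds in the imaginary mode, O4-H4 makes up 44%.

Now the electrons. Partner B has given up 0.16 e of charge at the transition state, and partner A has taken up 0.16 e of charge at the transition state. Sulfur deserves a check of its own: it carries a charge of 0.32 e on S2 at the reactant end of the path and a charge of 0.61 e on S2 at the transition state. The orbitals point the same way in direction of flow: the gap from the HOMO of partner B to the LUMO of partner A at B3LYP-D3(BJ)/def2-SVP, 5.4 eV, is smaller than the gap from the HOMO of partner A to the LUMO of partner B at B3LYP-D3(BJ)/def2-SVP, 6.6 eV.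

Only now the cost. Unless something else is named, an energy here is a free energy (harmonic, 1 M) at B3LYP-D3(BJ)/def2-TZVP on geometries from B3LYP-D3(BJ)/def2-SVP in the gas phase, and a barrier is counted from the complex of the two partners. How high is the pass? The calculation gives a 15.1 kcal/mol barrier above the complex of the two partners, in free energy (harmonic, 1 M) at B3LYP-D3(BJ)/def2-TZVP//B3LYP-D3(BJ)/def2-SVP in the gas phase.

What does bending each partner into shape cost, and what pays it back? The 21.4 kcal/mol of electronic energy to distort partner A, the 18.0 kcal/mol of electronic energy to distort partner B and the electronic interaction energy of -35.1 kcal/mol between them add up to the barrier of 4.3 kcal/mol in electronic energy above the separated molecules at B3LYP-D3(BJ)/def2-SVP in the gas phase.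

Where does the step end? The vinyl sulfoxide lies at the close of the path, with a -21.2 kcal/mol reaction energy between the minima at the two ends of the path, in free energy (harmonic, 1 M) at B3LYP-D3(BJ)/def2-TZVP//B3LYP-D3(BJ)/def2-SVP in the gas phase.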